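`C[C:4](C)=[CH:1][N:7]=[C:2]=O`

Ring of atoms where the bonds change: C4, C1, N7 and C2, four atoms at the saddle point of this step, `C[C:4](C)=[CH:1][N:7]=[C:2]=O>>C[C:4]1(C)[C:2](=O)[N:7]=[CH:1]1`. A carbon-carbon bond forms, a carbon-nitrogen single bond becomes a double bond, a carbon-carbon double bond becomes a single bond and a carbon-nitrogen double bond becomes a single bond: this step and the other members of its class, steps that start from one molecule, taken from a public data set and computed anew, share this pattern of bonds. Of a structure only the changing bonds, and which of them have an atom in common, decide on membership; 10 non-hydrogen atoms is the largest member's size. Start with the reactant. It is one open-chain molecule, an isocyanate with an alkenyl group on nitrogen, and it carries no formal charge. C4 is the chain end, with two methyl groups on it and a double bond to C1. C1 has one hydrogen and a single bond to N7. N7 has no hydrogen, only its bond to C1 and a double bond to C2. C2 is the isocyanate carbon, with that double bond to N7 and a second double bond to oxygen. The new link joins the two ends of this chain. C4-C2 forms. C4-C1 drops to a single bond, C1-N7 rises to a double bond, and N7-C2 drops to a single bond. The product is an isomer of the reactant, a four-membered ring of three carbons and one nitrogen. New in it: C4 is a quaternary ring carbon, C2 is a ring carbonyl carbon, and C1 and N7 share the ring's one double bond. The two barriers are taken from the minimum at the reactant end of the path; one level serves throughout, B3LYP-D3(BJ)/def2-SVP in the gas phase, for geometries and harmonic frequencies too; in this class one molecule passes through the saddle point. Zero-point energy is what a molecule's vibrations keep at absolute zero; a barrier takes in its change from starting point to saddle point. This step's barrier goes from 52.7 kcal/mol in electronic energy to 51.4 kcal/mol with zero-point energy: by -1.3 kcal/mol. Over 190 counted steps of the class: a median correction of -0.9 kcal/mol, -1.7 kcal/mol to -0.4 kcal/mol for four in five; this step's correction lies inside that range. With 0.9 kcal/mol taken off, the electronic barrier met the barrier with zero-point energy within 0.8 kcal/mol in at least four of five counted steps; the same serves for a further step of the class. The rule's answer for this step is 51.8 kcal/mol, the calculated barrier 51.4 kcal/mol; they part by 0.4 kcal/mol: inside the margin.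

How often such an estimate holds was counted on some computed cases of the class; for further cases it may hold less often.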